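`C[N+:10](=[CH2:4])[CH2-:7].C[C:6]#[CH:3]`

What does the group on C4 do to the barrier when an azomethine ylide adds across propyne? In all four members C7 is a methylene end and N10 carries a methyl group. The partner is always propyne, with a hydrogen on C3 and a methyl group on C6. Only C4 differs, and C4 is itself a reacting atom. The hydrogen member runs `C[N+:10](=[CH2:4])[CH2-:7].C[C:6]#[CH:3]>>C[N:10]1[CH2:4][CH:3]=[C:6](C)[CH2:7]1`. Two bonds form, C4-C3 and C7-C6, and the product ring of five atoms holds N10, C4, C3, C6 and C7.

In the hydrogen member, `[CH2:4]=[N+:10]([CH2-:7])C`, C4 is a second methylene end and carries no group. In each of the other three, C4 has one hydrogen and one carbon substituent, and that substituent carbon bears a multiple bond. The acetyl member, `[CH2-:7]/[N+:10](C)=[CH:4]\[C:5](C)=[O:8]`, has C5 on C4, double-bonded to O8. The cyano member, `[CH2-]/[N+](C)=C\C#N`, has a carbon-nitrogen triple bond there. The vinyl member, `C=C/C=[N+](\[CH2-])C`, has a carbon-carbon double bond. The three groups thus differ in the atom at the far end of that multiple bond: oxygen, nitrogen or carbon.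

The forecaster reasoned that the barrier would depend on how high the occupied frontier orbital of the ylide sat and on how much the ylide had to distort. It reasoned that a group spreading the negative charge away from C4 would stabilise the reactant and raise the barrier. The forecaster expected that the hydrogen member would have the lowest barrier, since its ylide would be left bare with the smallest distortion cost. The vinyl group should conjugate with the ylide and spread the charge somewhat, yet it should keep the occupied orbital high and place that member just above hydrogen. The cyano group was expected to pull density from C4 through the nitrile and lift the barrier clearly above vinyl. The acetyl group should be the strongest acceptor of the four, passing charge onto oxygen, and its size at the forming C4-C3 bond should add to that and put it highest.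

The level is ωB97M-V/def2-TZVP//B3LYP-D3(BJ)/def2-SVP in the gas phase and the energies are given in electronic energy, unless something else is named; a barrier is counted from the separated molecules.

Now the four barriers. The blind forecast that the barriers would rise in the order the hydrogen member, the vinyl member, the cyano member and the acetyl member holds: in rising order of the barrier in electronic energy above the separated molecules at ωB97M-V/def2-TZVP//B3LYP-D3(BJ)/def2-SVP in the gas phase: the hydrogen member, 1.6 kcal/mol; the vinyl member, 3.6 kcal/mol; the cyano member, 5.7 kcal/mol; the acetyl member, 8.4 kcal/mol. The series covers a range of 6.8 kcal/mol between the lowest and the highest value of the barrier in electronic energy above the separated molecules at ωB97M-V/def2-TZVP//B3LYP-D3(BJ)/def2-SVP in the gas phase in the series.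

Now the reaction energies. In rising order of the reaction energy in electronic energy between the separate, relaxed molecules of the two sides at ωB97M-V/def2-TZVP//B3LYP-D3(BJ)/def2-SVP in the gas phase: the hydrogen member, -86.0 kcal/mol; the vinyl member, -81.1 kcal/mol; the cyano member, -75.9 kcal/mol; the acetyl member, -70.4 kcal/mol.

Does the reaction energy go along with the barrier here?

Among the four members, the reaction energy between the separate, relaxed molecules of the two sides rises with the barrier in electronic energy above the separated molecules at ωB97M-V/def2-TZVP//B3LYP-D3(BJ)/def2-SVP in the gas phase.

The geometry of the transition state is the next subject, starting with the C7-C6 distance. In rising order of the length of C7-C6 at the transition state: the acetyl member, 2.28 Å; the cyano member, 2.33 Å, and the vinyl member, 2.36 Å, about the same; the hydrogen member, 2.52 Å.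

Does that distance go along with the barrier?

Among the four members, in every pair that differs in both, the lower barrier in electronic energy above the separated molecules at ωB97M-V/def2-TZVP//B3LYP-D3(BJ)/def2-SVP in the gas phase goes with the longer C7-C6 distance at the transition state; in one further pair the barrier differs though that distance does not.

The other forming bond is C4-C3. C4-C3 at the transition state of the hydrogen member, 2.51 Å, and C7-C6, 2.52 Å, are about the same, while C4-C3 at the transition state of the vinyl member, 2.50 Å, is longer than C7-C6, 2.36 Å. C4-C3 at the transition state of the cyano member, 2.49 Å, is longer than C7-C6, 2.33 Å, and C7-C6 at the transition state of the acetyl member, 2.28 Å, is shorter than C4-C3, 2.48 Å.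

Bond orders offer another view of these two bonds. Bond orders are Wiberg bond orders in the IAO basis, at B3LYP-D3(BJ)/def2-SVP. In rising order of the share of its change in bond order that C7-C6 has made at the transition state: the hydrogen member, 18%; the vinyl member, 24%, and the cyano member, 26%, and the acetyl member, 29%, about the same. At the transition state of the hydrogen member, C4-C3 and C7-C6 are about equally far along, and at the transition state of the cyano member, C7-C6 and C4-C3 are about equally far along. C7-C6 and C4-C3 are about equally far along at the transition state of the vinyl member.

How evenly do the two bonds change in each member? The transition states have a synchronicity of 0.98 at the transition state of the hydrogen member and a synchronicity of 0.89 at the transition state of the vinyl member. The other two members have a synchronicity of 0.91 at the transition state of the cyano member and a synchronicity of 0.85 at the transition state of the acetyl member. As for the position on the path, the transition state is early in all four members.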